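Note to self, for when I come back to this step. Reading `[CH3:6][OH:1].COC(OC)[CH:3]=[O:8]>>[CH2:6]=[O:1].COC(OC)[CH2:3][OH:8]` from the left: C6 carries O1 and three hydrogens, one of them H6, and O1 carries H1. On the other molecule, C3 is an aldehyde carbon, double-bonded to O8 and carrying one hydrogen of its own. The neighbour of C3 is a carbon with two methoxy groups and one hydrogen. From the drawing alone: H6-C3 and H1-O8 form, and H6-C6 and O1-H1 break. Meanwhile C6-O1 rises to a double bond and C3-O8 drops to a single bond. As drawn, from left to right, this step is an uncatalysed transfer of two hydrogens from an alcohol to a carbonyl group.

The saddle point and the minima on both sides were optimised at B3LYP-D3(BJ)/def2-SVP, and each other level here is a single point on those geometries. Open questions for these notes: how high is the barrier at the geometry's own level, what do the two single points give for it, and what separates the two sides of the drawing at each level?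

For what comes next, the level is B3LYP-D3(BJ)/def2-SVP in the gas phase, the energies are given in electronic energy and a barrier is counted from the separated molecules, unless something else is named. Starting at the geometry's own level, the calculation finds an 18.0 kcal/mol barrier at B3LYP-D3(BJ)/def2-SVP in the gas phase, in electronic energy, above the separated molecules. The first single point gives a 25.9 kcal/mol barrier at M06-2X/def2-TZVP//B3LYP-D3(BJ)/def2-SVP in the gas phase, in electronic energy, above the separated molecules. The second single point comes to a 15.6 kcal/mol barrier at PBE0-D3(BJ)/def2-SVP//B3LYP-D3(BJ)/def2-SVP in the gas phase, in electronic energy, above the separated molecules.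

Now the two sides of the drawing, taken as separate molecules. The geometry's own level has a -0.7 kcal/mol reaction energy at B3LYP-D3(BJ)/def2-SVP in the gas phase, in electronic energy, between the separate, relaxed molecules of the two sides. The first single point has a -0.1 kcal/mol reaction energy at M06-2X/def2-TZVP//B3LYP-D3(BJ)/def2-SVP in the gas phase, in electronic energy, between the separate, relaxed molecules of the two sides. The second has a -0.8 kcal/mol reaction energy at PBE0-D3(BJ)/def2-SVP//B3LYP-D3(BJ)/def2-SVP in the gas phase, in electronic energy, between the separate, relaxed molecules of the two sides.

Last, back to the barriers, each set against the geometry's own level and taken in the same order. For the first single point, with B3LYP-D3(BJ)/def2-SVP as the reference, M06-2X/def2-TZVP//B3LYP-D3(BJ)/def2-SVP gives a barrier, counted from the separated molecules, that is 7.9 kcal/mol higher, in electronic energy in the gas phase. And for the second, with B3LYP-D3(BJ)/def2-SVP as the reference, PBE0-D3(BJ)/def2-SVP//B3LYP-D3(BJ)/def2-SVP gives a barrier, counted from the separated molecules, that is 2.4 kcal/mol lower, in electronic energy in the gas phase.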